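Question: how high is the barrier for the ring closure `C/[N+:3]([CH2-:1])=[CH:4]/C#N.N#C[C:7]#[C:5]C#N>>C[N:3]1[CH2:1][C:5](C#N)=[C:7](C#N)[C@H:4]1C#N`, and what does its transition state look like?

On seeing the structures, the forecaster thought of a cycloaddition in which both new bonds would form in one transition state. The drawn structures show what has to happen: C1-C5 forms and C4-C7 forms, and the product is a five-membered ring that holds the nitrogen atom. C1 is a methylene end without further groups, C4 carries a cyano group, and both carbons of the triple bond carry a cyano group each.

The forecaster reasoned that the ylide would have a high-lying occupied orbital. It reasoned that two cyano groups should make the alkyne very poor in electrons. The orbital gap between the two molecules was therefore expected to be small, and the new bonds were expected to begin forming at long range at little cost in distortion. The forecaster judged that the linear alkyne should be easy to approach. On the barrier, the forecaster concluded that it should be low. For the two lengths, the forecaster argued that the bare methylene end should be the more nucleophilic terminus, so that its bond should be the shorter one at the transition state. The forecaster thought that the cyano group on the other terminus would pull density away, so that the bond there should be the longer one. Both distances were expected to stay long, and the transition state was expected to be early for a strongly exothermic closure.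

Now the calculation, beginning with names: partner A is `[CH2-:1]/[N+:3](C)=[CH:4]\C#N`, which bears C1, N3 and C4, and partner B is `N#C[C:7]#[C:5]C#N`, which bears C5 and C7. Geometry comes before energy. At the cyano-bearing terminus the optimised saddle point has a C4-C7 distance of 2.51 Å at the transition state. For this length, the forecast of 2.50 Å for C4-C7 is 0.01 Å shorter than the calculated value and counts as a hit. At the methylene end the same structure shows a C1-C5 distance of 2.43 Å. The forecast of 2.25 Å for C1-C5 is 0.18 Å shorter than the calculated value. At the end of the path the ring is closed, with a C4-C7 distance of 1.52 Å at the product end of the path and a C1-C5 distance of 1.51 Å.

The next question is how far the bonding has come at these distances. For what follows, charges are IAO charges and bond orders are Wiberg bond orders in the IAO basis, at B3LYP-D3(BJ)/def2-SVP. In these terms, C4-C7 has covered 14% of the way to its product bond order at the transition state, and C1-C5 has covered 17% of the way to its product bond order. Across both, the two forming bonds have made 16% of their change in bond order on average. On the place of the saddle point along the path: the blind forecast that the transition state would be early holds: this is an early transition state.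

The frontier orbitals can be set side by side as well: the gap from the HOMO of partner B to the LUMO of partner A at B3LYP-D3(BJ)/def2-SVP, 7.7 eV, is larger than the gap from the HOMO of partner A to the LUMO of partner B at B3LYP-D3(BJ)/def2-SVP, 1.9 eV. Charge moves between the molecules accordingly: partner A has given up 0.27 e of charge at the transition state.

What remains is the energy. As a convention, the level is ωB97M-V/def2-TZVP//B3LYP-D3(BJ)/def2-SVP in the gas phase and the energies are given in electronic energy, unless something else is named; a barrier is counted from the complex of the two partners. The closure of the ring comes with a -72.5 kcal/mol reaction energy in electronic energy between the minima at the two ends of the path at ωB97M-V/def2-TZVP//B3LYP-D3(BJ)/def2-SVP in the gas phase. The climb from the complex to the saddle point is a barrier in electronic energy above the complex of the two partners at ωB97M-V/def2-TZVP//B3LYP-D3(BJ)/def2-SVP in the gas phase that comes to 1.3 kcal/mol. Set against that number, the blind forecast of 6.0 kcal/mol for the barrier in electronic energy above the complex of the two partners at ωB97M-V/def2-TZVP//B3LYP-D3(BJ)/def2-SVP in the gas phase lies 4.7 kcal/mol over the calculated value.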